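`[CuH:3]<-1<-2(<-[CH2:2]=[CH:1]2Cc2ccc(OCc3nnn(Cc4ccc(cc4)C)c3)c(c2)OC)<-[P](C)(C)c2ccccc2[P]1(C)C`

The organic partner is a terminal alkene, held side-on on Cu3 through C1 and C2; from C1 a methylene leads to an aromatic ring bearing a methoxy group and an ether arm that ends in a five-membered ring of three nitrogens and two carbons, itself carrying a methylbenzyl group. The whole step reads `[CuH:3]<-1<-2(<-[CH2:2]=[CH:1]2Cc2ccc(OCc3nnn(Cc4ccc(cc4)C)c3)c(c2)OC)<-[P](C)(C)c2ccccc2[P]1(C)C>>[Cu:3]<-1(<-[P](C)(C)c2ccccc2[P]1(C)C)[CH2:2][CH2:1]Cc1ccc(OCc2cn(Cc3ccc(C)cc3)nn2)c(c1)OC`. The step is an insertion of an alkene into a copper-hydrogen bond that leaves copper on the end carbon. An arrow in the drawing marks a ligand atom that lends electrons to the metal, and arrows from neighbouring carbons stand together for one side-on hold. Alongside the alkene, Cu3 also holds H3, the atom that travels. In the starting complex Cu3 holds bis(dimethylphosphino)benzene, and as drawn, C1-H3 forms while Cu3-H3 and Cu3-C1 break. OrbMol v2 (a neural network potential) gave geometries and energies; the potential was trained to reproduce ωB97M-V/def2-TZVPD, and a small network, taught at that level on copper hydride insertions that leave copper on the inner carbon and on like steps at other metals, but on none that leave copper on the end carbon, corrected both geometries and energies. The drawing leaves some matters open. Which way does the copper and hydrogen pair add across C1-C2? The direction of addition was set by the drawing and not found by the calculation, and the direction that puts Cu3 on C1 is not part of this account. Does the hydride go to the alkene before any other group of the molecule? Whether the hydride would take another group of the molecule first was not examined. Which spin state applies along the path? All three points were calculated as singlets. The distances now give the shape of the step. Cu3-H3 runs from 1.59 Å in the starting form to 1.62 Å at the top of the barrier. Cu3-C1 is 2.20 Å in the starting form and 2.11 Å at the top of the barrier, and in the starting form C1-C2 is 1.36 Å, at the top of the barrier 1.42 Å. At the top of the barrier C1-H3 is 1.64 Å. In the final form Cu3-C2 joins the metal to the saturated chain, beside the same pair of phosphorus donors. Bond lengths at the end are left out, as too few were checked. The scale is gas-phase electronic energy, from the first minimum. On that scale the path from the starting form crosses a barrier of 11.3 kcal/mol. One starting conformer lies behind the barrier. The step ends 8.3 kcal/mol below its start. Starting from the final form, the path meets a return barrier of 19.6 kcal/mol. Zero-point energy is not part of the electronic energies, and a hydrogen moves in this step. The earlier and later steps of the cycle were not calculated.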